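A: Start from the drawing, `CN(C)[C:4]([O:1][C@H:6](C1CC1)[CH:7]=[CH2:3])=[CH2:2]`. O1 links C4 and C6. C4 carries the dimethylamino group and the terminal methylene C2. C6 carries the cyclopropyl ring and the vinyl group made of C7 and C3.

B: Then the chain C2, C4, O1, C6, C7, C3 has a methylene carbon at each end. Which bonds change?

A: C2-C3 forms and O1-C6 breaks. C4-O1 rises to a double bond, and C6-C7 rises to a double bond. C2-C4 drops to a single bond, and C7-C3 drops to a single bond. The outcome is `CN(C)[C:4](=[O:1])[CH2:2][CH2:3]/[CH:7]=[CH:6]\C1CC1`, an amide whose alkene between C6 and C7 still holds the cyclopropyl ring on C6.

B: And the arrangement at the top of the path?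

A: At the saddle point the reacting atoms form a ring of six atoms, a chair.

B: Then the open questions. How high is the barrier, and how does that number differ when other levels are applied to the same optimised structures?

A: A convention to begin with: the level is B3LYP-D3(BJ)/def2-SVP in the gas phase and the energies are given in electronic energy, unless something else is named; a barrier is counted from the reactant at its lowest located minimum.

B: Fine. What comes out at the geometry's own level?

A: The optimisation leads to a barrier in electronic energy above the reactant at its lowest located minimum at B3LYP-D3(BJ)/def2-SVP in the gas phase that comes to 20.9 kcal/mol. For the amide side it yields a -33.2 kcal/mol reaction energy in electronic energy between the separate, relaxed molecules of the two sides at B3LYP-D3(BJ)/def2-SVP in the gas phase.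

B: Take the relatives of that level next.

A: With the other small basis set the single points give a barrier in electronic energy above the reactant at its lowest located minimum at B3LYP-D3(BJ)/6-31G(d)//B3LYP-D3(BJ)/def2-SVP in the gas phase that comes to 19.6 kcal/mol. As a shift, going from B3LYP-D3(BJ)/def2-SVP to B3LYP-D3(BJ)/6-31G(d)//B3LYP-D3(BJ)/def2-SVP, in electronic energy in the gas phase, lowers the barrier, counted from the reactant at its lowest located minimum, by 1.4 kcal/mol.

B: And its partner that lacks the correction term in its name?

A: There the result is a barrier in electronic energy above the reactant at its lowest located minimum at B3LYP/6-31G(d)//B3LYP-D3(BJ)/def2-SVP in the gas phase that comes to 23.3 kcal/mol. Put as a difference, going from B3LYP-D3(BJ)/def2-SVP to B3LYP/6-31G(d)//B3LYP-D3(BJ)/def2-SVP, in electronic energy in the gas phase, raises the barrier, counted from the reactant at its lowest located minimum, by 2.4 kcal/mol.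

B: Now the next family, starting on the geometry's own basis set.

A: That calculation has a barrier in electronic energy above the reactant at its lowest located minimum at ωB97X-D/def2-SVP//B3LYP-D3(BJ)/def2-SVP in the gas phase that comes to 27.8 kcal/mol. Here going from B3LYP-D3(BJ)/def2-SVP to ωB97X-D/def2-SVP//B3LYP-D3(BJ)/def2-SVP, in electronic energy in the gas phase, raises the barrier, counted from the reactant at its lowest located minimum, by 6.9 kcal/mol.

B: Then its triple-zeta version.

A: We find a barrier in electronic energy above the reactant at its lowest located minimum at ωB97X-D/def2-TZVP//B3LYP-D3(BJ)/def2-SVP in the gas phase that comes to 26.9 kcal/mol, and going from B3LYP-D3(BJ)/def2-SVP to ωB97X-D/def2-TZVP//B3LYP-D3(BJ)/def2-SVP, in electronic energy in the gas phase, raises the barrier, counted from the reactant at its lowest located minimum, by 5.9 kcal/mol. The reaction energy is a -34.4 kcal/mol reaction energy in electronic energy between the separate, relaxed molecules of the two sides at ωB97X-D/def2-TZVP//B3LYP-D3(BJ)/def2-SVP in the gas phase.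

B: One level remains. What does it return for barrier and reaction energy?

A: The computed values are a barrier in electronic energy above the reactant at its lowest located minimum at M06-2X/def2-TZVP//B3LYP-D3(BJ)/def2-SVP in the gas phase that comes to 27.6 kcal/mol and a -30.0 kcal/mol reaction energy in electronic energy between the separate, relaxed molecules of the two sides at M06-2X/def2-TZVP//B3LYP-D3(BJ)/def2-SVP in the gas phase.

B: And against the geometry's own level?

A: For this saddle point, going from B3LYP-D3(BJ)/def2-SVP to M06-2X/def2-TZVP//B3LYP-D3(BJ)/def2-SVP, in electronic energy in the gas phase, raises the barrier, counted from the reactant at its lowest located minimum, by 6.7 kcal/mol.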